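Let us begin with what the forecaster could see: the drawing and the list of bonds that change. It could see no energy, no distance and no saddle point from any calculation. Here is what stood in front of it, and what stands on our board now: `CO[C:9](=O)[C@@:3]1(C)[CH:8]=[CH:2][C:1]([N+](=O)[O-])=[CH:6]1>>CO[C:9](=O)[C@H:6]1[C:3](C)=[CH:8][CH:2]=[C:1]1[N+](=O)[O-]`.

Let us read the labels with care. On the left we have a five-membered ring in which C3 is the saturated carbon. C3 carries the methyl group and the ester group, and the carbonyl carbon of that ester is C9. The nitro group stands on C1, and the ring double bonds are C1-C6 and C2-C8. Across the arrow, C9-C3 breaks and C9-C6 forms. On the right, then, C6 carries the ester group and a hydrogen, while C3 keeps the methyl group. In the ring, C3-C8 rises to a double bond and C1-C2 rises to a double bond. C6-C1 drops to a single bond and C2-C8 drops to a single bond.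

The step drawn here, read from left to right, is a [1,5]-sigmatropic shift of an acyl group around a cyclopentadiene ring.

So what can one say from the drawing alone? The forecaster reasoned that the electrophilic carbonyl carbon would accept electron density from the diene into its empty orbital while the old sigma bond was breaking. It reasoned that the bonding at the transition state would be delocalized. The forecaster argued that an ester group should therefore migrate with less difficulty than an alkyl group would. The forecaster thought the nitro group on C1 would weaken that donation and raise the barrier slightly. The forecaster inferred one value for the barrier from these arguments. The forecaster expected a step releasing energy, and it thought this would tilt the saddle point toward the reactant. The forecaster reasoned that the symmetric nature of the shift would outweigh this and keep the transition state central. The forecaster pictured C9 bridging C3 and C6, and it thought C9-C6 would be slightly longer than C9-C3.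

Now we turn to the calculation. It locates a saddle point with a single imaginary frequency of 576i cm-1, and the path runs in one stage.

Take the breaking bond. The optimised structures have C9-C3 at 1.54 Å at the reactant end of the path and C9-C3 at 1.93 Å at the transition state. The forecast of 2.15 Å for C9-C3 turned out 0.22 Å too long.

Now take the new bond. Here the optimised structures have C9-C6 at 1.93 Å and C9-C6 at 1.53 Å at the product end of the path. The blind forecast of 2.25 Å for C9-C6 at the transition state turned out 0.32 Å too long. C9-C6 at the transition state, 1.93 Å, and C9-C3, 1.93 Å, are about the same.

Distance is one measure of the bonding, and we can ask for a second. The bond orders are of Wiberg's kind, in the IAO basis and the charges are IAO charges, at B3LYP-D3(BJ)/def2-SVP. The saddle point carries a bond order of 0.39 for C9-C6 at the transition state and a bond order of 0.41 for C9-C3. Around the ring we read a bond order of 1.28 for C3-C8 and a bond order of 1.33 for C1-C2. The other pair of ring bonds has a bond order of 1.33 for C6-C1 and a bond order of 1.51 for C2-C8. Of the stretching of the two forming and breaking bonds in the imaginary mode, C9-C6 makes up 51%.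

How far along are the two bonds that the drawing marks? C9-C6 stands at 42% of its change in bond order at the transition state, and C9-C3 stands at 55% of its change in bond order. On average the two forming and breaking bonds stand at 48% of their change in bond order. The blind forecast that the transition state would be central holds: the saddle point is central.

That leaves the energies. Energies are given in free energy (harmonic, 1 atm) at ωB97M-V/def2-TZVP//B3LYP-D3(BJ)/def2-SVP in the gas phase and a barrier is counted from the minimum at the reactant end of the path, unless something else is named. The step as a whole carries a -4.9 kcal/mol reaction energy in free energy (harmonic, 1 atm) between the minima at the two ends of the path at ωB97M-V/def2-TZVP//B3LYP-D3(BJ)/def2-SVP in the gas phase.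

What about the surroundings? The barrier, counted from the reactant at its lowest located minimum, falls by 1.3 kcal/mol on the way from the gas phase into the SMD (solvation model based on density) continuum model of acetonitrile, at B3LYP-D3(BJ)/def2-SVP, in electronic energy. The barrier, counted from the reactant at its lowest located minimum, moves by 0.7 kcal/mol on the way from the gas phase into the SMD (solvation model based on density) continuum model of toluene, at B3LYP-D3(BJ)/def2-SVP, in electronic energy: the two values count as about the same.

Last on the board comes the height of the climb. One set of structures, the saddle point and the minima on both sides as optimised at B3LYP-D3(BJ)/def2-SVP, gives a barrier in free energy (harmonic, 1 atm) above the minimum at the reactant end of the path in the gas phase of 25.1 kcal/mol at B3LYP-D3(BJ)/def2-SVP, 24.9 kcal/mol at B3LYP/6-31G(d), 25.2 kcal/mol at B3LYP-D3(BJ)/6-31G(d), 24.1 kcal/mol at PBE0-D3(BJ)/def2-TZVP and 27.5 kcal/mol at ωB97M-V/def2-TZVP. The blind forecast of 25.0 kcal/mol for the barrier in free energy (harmonic, 1 atm) above the minimum at the reactant end of the path at ωB97M-V/def2-TZVP//B3LYP-D3(BJ)/def2-SVP in the gas phase turned out 2.5 kcal/mol too low.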